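`Fc1ccc([C:5]2=[C:4](F)[C:8](=[O:1])[C:2](=[O:7])[O:6]2)cc1>>[O+:7]#[C-:2].Fc1ccc([C:5](=[O:6])[C:4](F)=[C:8]=[O:1])cc1`

`F[C:4]1=[C:5](Br)[O:6][C:2](=[O:7])[C:8]1=[O:1]>>[O+:7]#[C-:2].F[C:4]([C:5](Br)=[O:6])=[C:8]=[O:1]`

As drawn, from left to right, either reaction is a loss of carbon monoxide from a furan-2,3-dione to an alpha-oxoketene.

One group tells these two molecules apart, and it sits on C5: the 4-fluorophenyl member carries a 4-fluorophenyl ring there, the bromo member a single bromine atom. Everything else in the two drawings is the same. Each starting material is a five-membered ring made of C5, C4, C8, C2 and O6, which a bench chemist reads as a cyclic ester with a ketone beside it. O6 is the ring oxygen. C2 carries O7 as the ester carbonyl, C8 carries O1 as the ketone carbonyl, and C4 carries a fluorine and is double-bonded to C5. In both members the same two bonds break, O6-C2 and C2-C8, and the drawing shows no bond forming between atoms that were apart. That takes C2 out of the ring, and it leaves with O7 as carbon monoxide, where C2-O7 rises to a triple bond. What remains opens into a chain. O6-C5 rises to a double bond, so O6 becomes a carbonyl oxygen on C5. C4-C5 drops to a single bond. C8-C4 rises to a double bond, which gives the ketene unit of C4, C8 and O1, with the fluorine on C4. C5 is an end of neither breaking bond; it stands next to O6, an end of O6-C2, and two bonds from C8, an end of C2-C8. The organic product has the changed group on the new carbonyl at C5: an aryl ketone in the 4-fluorophenyl member, an acid bromide in the bromo member.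

One set of geometries, from B3LYP-D3(BJ)/def2-SVP, serves both levels; either member's barrier starts from the reactant at its lowest located minimum; all barriers here are electronic energies in the gas phase; gaps of 1.0 kcal/mol or less are left uncalled.

The 4-fluorophenyl member comes to a barrier of 35.9 kcal/mol at B3LYP-D3(BJ)/def2-SVP, the bromo member to one of 21.6 kcal/mol, a gap of 14.3 kcal/mol with the bromo member as the lower.

At B3LYP-D3(BJ)/def2-TZVP the barrier is 32.1 kcal/mol for the 4-fluorophenyl member and 18.0 kcal/mol for the bromo member; the bromo member's is the lower by 14.1 kcal/mol.

From B3LYP-D3(BJ)/def2-SVP to B3LYP-D3(BJ)/def2-TZVP the 4-fluorophenyl member's barrier moves by -3.8 kcal/mol and the bromo member's by -3.6 kcal/mol; taken as the bromo member's barrier less the 4-fluorophenyl member's, the gap is -14.3 kcal/mol at B3LYP-D3(BJ)/def2-SVP and -14.1 kcal/mol at B3LYP-D3(BJ)/def2-TZVP, a move of 0.2 kcal/mol.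

Taking the counted pairs of the class together, 391 pairs of 284 reactions, 3.5 kcal/mol is the median size of a barrier's move and 0.2 kcal/mol that of a gap's; eight of ten gaps move by 0.7 kcal/mol or less; of the 226 pairs with a called gap at B3LYP-D3(BJ)/def2-SVP the order is the same at B3LYP-D3(BJ)/def2-TZVP for 209, the other way round for none and too close to call for 17; this pair is among those counted.

Where a further pair of the class comes in, take the gap at B3LYP-D3(BJ)/def2-SVP as the estimate of the gap at B3LYP-D3(BJ)/def2-TZVP, usually to within 0.7 kcal/mol; a barrier by itself moves by 3.5 kcal/mol in the median, at least twice as far as a gap (0.2 kcal/mol); these numbers leave aside how near either level comes to the truth.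

For this pair the gap's move is 0.2 kcal/mol: within the 0.7 kcal/mol that covers eight cases of ten; the bromo member has the lower barrier at B3LYP-D3(BJ)/def2-SVP and at B3LYP-D3(BJ)/def2-TZVP alike: the order holds.

How often such an estimate holds was counted on some computed cases of the class; for further cases it may hold less often.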